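Take the ring of five reacting atoms at the transition state of this step, `C1CC1[N+:5](=[CH2:6])[O-:3].C[C:8]#[C:9]Br>>C[C:8]1=[C:9](Br)[O:3][N:5](C2CC2)[CH2:6]1`: O3, N5, C6, C8 and C9. Three of those atoms come from the nitrone `[CH2:6]=[N+:5]([O-:3])C1CC1`, and the other two come from the alkyne `C[C:8]#[C:9]Br`. What does the nitrone bring? You have a chain of O3, N5 and C6, with a formal negative charge on O3, a formal positive charge on N5 and a double bond from N5 to the methylene end, C6. N5 also carries the cyclopropyl group, which takes no part in the bonds that change. And the alkyne? C8 and C9 are joined by a triple bond, with a methyl group on C8 and a bromine on C9.

Which ends meet? Read the product, `C[C:8]1=[C:9](Br)[O:3][N:5](C2CC2)[CH2:6]1`: C6 is bonded to C8, and O3 is bonded to C9. So two bonds form, C6-C8 and O3-C9. What becomes of the multiple bonds you started with? C6-N5 drops to a single bond, and C8-C9 drops to a double bond. N5-O3 is drawn as a single line on both sides of the arrow. Now count the bonds in the product. C9 has its double bond to C8, its bond to O3 and its bromine; C8 has that double bond, its methyl group and its bond to C6. N5 is formally neutral, with single bonds to O3, C6 and the cyclopropyl group. The product as drawn holds a ring of five members.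

How high is the barrier on the way there? Energies are electronic, at B3LYP-D3(BJ)/def2-SVP; the barrier is counted from the complex of the two partners; each number in a solvent rests on single points at the gas-phase geometries and is set against the gas phase; 0.5 kcal/mol or less counts as about the same. For this step the calculation gives a barrier of 14.9 kcal/mol in the gas phase. The conductor-like model raises the barrier by 1.6 kcal/mol in acetonitrile and raises it by 0.9 kcal/mol in toluene. The bromine stays on C9 from one end of the step to the other. SMD raises the barrier by 0.7 kcal/mol in acetonitrile and raises it by 0.2 kcal/mol in toluene: the second counts as about the same as in the gas phase. The methyl group likewise stays on C8. The two continuum models part most for acetonitrile: SMD gives a barrier 0.9 kcal/mol lower than the conductor-like model. By charge is meant the IAO charge. The labelled atoms are O3, N5 and C6 of the nitrone and C8 and C9 of the alkyne: C6-C8 and O3-C9 form between them, C6-N5 drops to a single bond and C8-C9 drops to a double bond. The labelled atoms bear 0.25 e less charge, whatever its sign, at the transition state than at the reactant end of the path. Of every 100 steps computed alike whose labelled atoms bear over 0.10 e less charge, signs aside, at the transition state, acetonitrile in the conductor-like model lowers the barrier in 31, leaves it about the same in 37 and raises it in 32: this step is one of the 32 with the higher barrier; in SMD acetonitrile raises this step's barrier.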